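Bonds to make in `C=CC[N+:8](=[CH2:7])[O-:9].CN(C)[CH:2]=[CH2:3]>>C=CC[N:8]1[CH2:7][C@@H:2](N(C)C)[CH2:3][O:9]1`: C7-C2 and O9-C3, the two that form. The step drawn here, read from left to right, is a 1,3-dipolar cycloaddition of a nitrone to an alkene. The double bonds C7-N8 and C2-C3 each drop to a single bond, and both atom pairs stay joined in the product. Now the partners, one at a time. The nitrone supplies the three-atom unit C7, N8, O9: N8 is formally positive and O9 formally negative, with N8 double-bonded to C7 and single-bonded to O9. C7 is a methylene end with two hydrogens, and N8 also carries an allyl group. The alkene supplies the two atoms C2 and C3. C2 bears the dimethylamino group and one hydrogen, and C3 is a methylene end with two hydrogens. The product is a neutral molecule with a five-membered ring made of N8, C7, C2, C3 and O9. N8 there has three single bonds: to C7, to O9 and to the allyl group. C2 is a stereocentre, drawn as one configuration, with the dimethylamino group, a hydrogen, C7 and C3 around it. Every barrier is taken from the separated molecules; barriers are told in electronic energy, at B3LYP-D3(BJ)/def2-SVP; the geometries are those optimised in the gas phase, and a solvent model enters by single-point energies on them. The path computed for this step runs through the exo saddle point. This step has a barrier of 20.1 kcal/mol in a conductor-like polarizable continuum model of acetonitrile and one of 19.8 kcal/mol in the SMD (solvation model based on density) continuum model of acetonitrile: a change of -0.3 kcal/mol. Across the 513 steps counted in this class, this change of model moves the barrier by -0.6 kcal/mol in the median; -1.0 kcal/mol to -0.1 kcal/mol covers eight of ten steps; this step is one of the counted; it lies within that span. If a further step of this class is in question, the barrier in the conductor-like model of acetonitrile less 0.6 kcal/mol serves as the estimate of the one in the SMD model of acetonitrile; the margin that goes with the estimate is 0.5 kcal/mol, the span's greatest distance from the median; what the margin covers is the shift's spread among the counted steps, not a model's error; the margin of this class is larger than half of its median shift (0.5 kcal/mol against 0.6 kcal/mol): in eight of ten counted steps the barrier shifts the same way, by -1.0 kcal/mol at one end and -0.1 kcal/mol at the other. For the step at hand, 20.1 kcal/mol less 0.6 kcal/mol gives 19.5 kcal/mol; computed in the SMD model of acetonitrile, the barrier is 19.8 kcal/mol; the two lie 0.3 kcal/mol apart, inside the margin; the barrier in the conductor-like model of acetonitrile, left as it is, lies just as far from the value computed in the SMD model of acetonitrile, 0.3 kcal/mol.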